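`C/[CH:6]=[C:2](\C)[C:3](O)(O)[OH:9]`

Three hydroxyl groups sit on C3, O9 being one of them, and a methyl group sits on each of the alkene carbons C2 and C6 in `C/[CH:6]=[C:2](\C)[C:3](O)(O)[OH:9]>>C[CH:6]1[C:2](C)([OH:9])[C:3]1(O)O`. A carbon-carbon bond forms, a carbon-oxygen bond forms, a carbon-oxygen bond breaks and a carbon-carbon double bond becomes a single bond: this step and the other members of its class, steps that start from one molecule, taken from a public data set and computed anew, share this pattern of bonds. The sorting looks at the changing bonds and at which of them share an atom, at nothing beyond in the molecule; the members hold up to 10 non-hydrogen atoms. The chain of the reactant runs from the methyl group on C6 through C6 and C2 to C3, with the second methyl group as a branch on C2. C6 also bears one hydrogen, while C2 and C3 bear none. C2-C6 is the one double bond drawn, no ring is drawn, and no atom carries a formal charge. On the way to the product O9 changes carbon: C3-O9 breaks and C2-O9 forms. C3-C6 forms as well, linking the two outer carbons of the stretch C6, C2, C3, and C2-C6 drops to a single bond. At the saddle point the reacting atoms form a ring of four atoms. What is new in the product is a three-membered carbon ring of C2, C3 and C6. In it C2 bears a methyl group and the hydroxyl group of O9, C3 bears two hydroxyl groups, and C6 bears a methyl group and one hydrogen. Gas phase, electronic energies, barriers from the minimum at the reactant end of the path; the geometries come from B3LYP-D3(BJ)/def2-SVP. This step's barrier is 81.0 kcal/mol at M06-2X/def2-TZVP and 78.9 kcal/mol at ωB97M-V/def2-TZVP: it moves by -2.1 kcal/mol. The class's own record, 125 steps computed alike: a median move of -2.7 kcal/mol, eight of ten from -3.8 kcal/mol to -1.8 kcal/mol: this step lies inside that span. To estimate the barrier at ωB97M-V/def2-TZVP of a next step computed alike, take its barrier at M06-2X/def2-TZVP, add the median of the class and keep 1.1 kcal/mol as allowance; eight of ten or more of the counted steps lay inside. With nothing added this step's barriers at M06-2X/def2-TZVP and at ωB97M-V/def2-TZVP lie 2.1 kcal/mol apart; the class's median added gives a sum of 78.3 kcal/mol, 0.6 kcal/mol away: within the allowance. This step is one of the 125 steps counted.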